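I start with the drawing: `C[C:8]1=[CH:7][CH:2]=[C:5](c2ccco2)[CH2:10][CH2:13]1.[CH:3]#[CH:12]>>C[c:8]1[cH:7][cH:2][c:5](-c2ccco2)[cH:10][cH:13]1.[CH2:3]=[CH2:12]`. Partner A is `C[C:8]1=[CH:7][CH:2]=[C:5](c2ccco2)[CH2:10][CH2:13]1`, which bears H13, C2, C5, C7, C8, H10, C10 and C13, and partner B is `[CH:3]#[CH:12]`, which bears C3 and C12. In partner A the six-membered ring carries a methyl group on C8 and a furan ring on C5. C13 stands next to C8, and C10 stands next to C5. H13 sits on C13, and H10 sits on C10. The ring holds the double bonds C8-C7 and C2-C5, linked through C7-C2. Partner B carries no group at all: C3 and C12 share a triple bond, with one hydrogen on each carbon.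

The step drawn here, read from left to right, is a transfer of two hydrogens from a cyclohexadiene to an alkyne, drawn as one step.

I list the changes. H10-C3 and H13-C12 form. H10-C10 and C13-H13 break. Partner A ends as a benzene ring, and C3-C12 ends as a double bond.

That leaves me with open questions. Do H10 and H13 move as a pair? Where between the two ends does the transition state lie? Which partner gives up charge? How high is the barrier, and where does the step end?

I go to the geometry. The saddle point has a single imaginary frequency of 1265i cm-1. Its four reacting bonds measure 1.50 Å for H10-C3 and 1.51 Å for H13-C12 and 1.25 Å for H10-C10 and 1.26 Å for C13-H13 at the transition state. The ends of the path give me a scale. On the partner A side I have H10-C10 at 1.10 Å at the reactant end of the path and C13-H13 at 1.11 Å. On the partner B side I have H10-C3 at 1.09 Å at the product end of the path and H13-C12 at 1.09 Å.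

Now I want a measure of progress. By bond order is meant the Wiberg bond order in the IAO basis, by charge the IAO charge, at B3LYP-D3(BJ)/def2-SVP. The four forming and breaking bonds have made 34% of their change in bond order on average at the transition state. At the transition state, H10-C3, H13-C12, H10-C10 and C13-H13 are about equally far along. This is an early transition state.

Next, the pair question. Along the path H13-C12 and H10-C3 change together, and along the path H10-C10 and C13-H13 change together. The path runs in one stage.

I turn to the direction of charge. Partner A has given up 0.11 e of charge at the transition state, and partner B has taken up 0.11 e of charge at the transition state. I check the frontier orbitals as well. The gap from the HOMO of partner A to the LUMO of partner B at B3LYP-D3(BJ)/def2-SVP, 6.1 eV, is smaller than the gap from the HOMO of partner B to the LUMO of partner A at B3LYP-D3(BJ)/def2-SVP, 6.7 eV.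

Now the energy. Energies are given in free energy (harmonic, 1 M) at ωB97M-V/def2-TZVP//B3LYP-D3(BJ)/def2-SVP in the gas phase and a barrier is counted from the complex of the two partners, unless something else is named. For this step the calculation gives a barrier of 35.3 kcal/mol at ωB97M-V/def2-TZVP//B3LYP-D3(BJ)/def2-SVP in the gas phase, in free energy (harmonic, 1 M), above the complex of the two partners. The step ends with a -48.2 kcal/mol reaction energy at ωB97M-V/def2-TZVP//B3LYP-D3(BJ)/def2-SVP in the gas phase, in free energy (harmonic, 1 M), between the minima at the two ends of the path.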